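How high is the barrier of the step `C[NH:1]/[C:8](N)=[C:9](/N)[C:3]#N>>C[NH:1][C:3]#N.N[C:9]#[C:8]N`, and where does it stand among its like? The reactant `C[NH:1]/[C:8](N)=[C:9](/N)[C:3]#N` is an alkene in which C8 bears the methylamino group, through N1, and an amino group, while C9 bears an amino group and the cyano group, whose carbon is C3. All four substituents of the double bond are attached to it by a single bond, three through nitrogen and one through carbon. A carbon-nitrogen bond forms, a carbon-carbon bond breaks, a carbon-nitrogen bond breaks and a carbon-carbon double bond becomes a triple bond: this pattern the step shares with the other members of its class, steps that start from one molecule, all from a public data set, all recomputed alike. In the steps of one class the same bonds change and the same ones share an atom; the members have at most 10 non-hydrogen atoms. Four bonds change among the atoms N1, C8, C9 and C3. N1-C8 breaks and C9-C3 breaks: the methylamino group leaves C8 and the cyano group leaves C9. N1-C3 forms, and C8-C9 rises to a triple bond. As drawn, N1 and C3 stand on the same side of the C8-C9 double bond, and at the saddle point the reacting atoms form a ring of four atoms. One molecule gives two: `C[NH:1][C:3]#N`, in which N1 now bears the cyano group beside its methyl group and hydrogen, and `N[C:9]#[C:8]N`, in which C8 and C9 each bear one amino group on the new triple bond. Gas phase, electronic energies, barriers from the minimum at the reactant end of the path; the geometries come from B3LYP-D3(BJ)/def2-SVP. -0.1 kcal/mol: by so much this step's barrier moves from B3LYP/def2-SVP, 78.4 kcal/mol, to B3LYP-D3(BJ)/def2-SVP, 78.3 kcal/mol. Eight of ten of the 56 steps of its class computed alike show a move between -1.1 kcal/mol and +0.5 kcal/mol, with a median of -0.1 kcal/mol: this step lies inside that span. The class's median move is small, -0.1 kcal/mol, so it is the allowance that counts; the barrier at B3LYP-D3(BJ)/def2-SVP of a next step computed alike is estimated by its barrier at B3LYP/def2-SVP with the class's median added, give or take 1.0 kcal/mol: of the steps counted, eight of ten or more bear that out. This step's own barriers, 78.4 kcal/mol at B3LYP/def2-SVP and 78.3 kcal/mol at B3LYP-D3(BJ)/def2-SVP, differ by 0.1 kcal/mol; adding the median gives 78.3 kcal/mol and leaves 0.0 kcal/mol: within the allowance. This step belongs to the 56 steps counted.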